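`CC(C)(C)[CH2:1][CH2:5][O:6][C:9](C(F)(F)F)=[O:3]`

The question is how high the barrier of one saddle point is, and on which choices the quoted number depends. C1 is a methylene carbon that carries a tert-butyl group, and H1 is one of its two hydrogens. Next to it stands the methylene carbon C5, which carries the ester oxygen O6. O6 is bonded to the carbonyl carbon C9, and C9 bears the carbonyl oxygen O3 and the trifluoromethyl group.

The step as drawn is `CC(C)(C)[CH2:1][CH2:5][O:6][C:9](C(F)(F)F)=[O:3]>>CC(C)(C)[CH:1]=[CH2:5].FC(F)(F)[C:9](=[O:6])[OH:3]`. As drawn, from left to right, this step is an ester pyrolysis (syn elimination of an acid from a carboxylic or carbonic ester). Reading the two sides against each other, H1-O3 forms, while H1-C1 and C5-O6 break. C1-C5 rises to a double bond, O6-C9 rises to a double bond, and C9-O3 drops to a single bond. The hydrogen H1 thus passes from carbon to oxygen, and the ester falls apart into an alkene and an acid. At the transition state the reacting atoms form a ring of six atoms: H1, C1, C5, O6, C9 and O3.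

The drawing gives no height for this saddle point, and several questions stay open. How high does it lie? From which minimum is the height counted? How far does the number move on the same geometries at other levels of theory, and how far in a continuum medium? Where does the step end?

Barriers are counted from the reactant at its lowest located minimum; unless something else is named they are given in electronic energy, in the gas phase, at ωB97M-V/def2-TZVP//B3LYP-D3(BJ)/def2-SVP. For this step the calculation arrives at a barrier in electronic energy above the reactant at its lowest located minimum at ωB97M-V/def2-TZVP//B3LYP-D3(BJ)/def2-SVP in the gas phase that comes to 49.5 kcal/mol.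

Now the starting point of the count. The path has a minimum of its own at its reactant end, and the count from it brings a barrier in electronic energy above the minimum at the reactant end of the path at ωB97M-V/def2-TZVP//B3LYP-D3(BJ)/def2-SVP in the gas phase that comes to 49.5 kcal/mol.

Next comes the level of theory, with the structures kept as they are. On the geometries optimised at B3LYP-D3(BJ)/def2-SVP, the saddle point's and those of the minima on both sides, the barrier in electronic energy above the reactant at its lowest located minimum in the gas phase comes to 46.7 kcal/mol at B3LYP-D3(BJ)/def2-SVP, 48.4 kcal/mol at B3LYP-D3(BJ)/6-31G(d), 51.7 kcal/mol at M06-2X/6-311+G(d,p), 56.4 kcal/mol at M06-2X/6-31G(d) and 49.5 kcal/mol at ωB97M-V/def2-TZVP. Each of these can also be set against the level on which the geometries were optimised. Within one functional, going from B3LYP-D3(BJ)/def2-SVP to B3LYP-D3(BJ)/6-31G(d)//B3LYP-D3(BJ)/def2-SVP, in electronic energy in the gas phase, raises the barrier, counted from the reactant at its lowest located minimum, by 1.7 kcal/mol. Turning to the other functional, going from B3LYP-D3(BJ)/def2-SVP to M06-2X/6-311+G(d,p)//B3LYP-D3(BJ)/def2-SVP, in electronic energy in the gas phase, raises the barrier, counted from the reactant at its lowest located minimum, by 5.0 kcal/mol. With the same functional on its other basis set, going from B3LYP-D3(BJ)/def2-SVP to M06-2X/6-31G(d)//B3LYP-D3(BJ)/def2-SVP, in electronic energy in the gas phase, raises the barrier, counted from the reactant at its lowest located minimum, by 9.7 kcal/mol.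

The medium comes last, with two continuum models for each of two solvents. Going from the gas phase to a conductor-like polarizable continuum model of acetonitrile at B3LYP-D3(BJ)/def2-SVP, in electronic energy, lowers the barrier, counted from the reactant at its lowest located minimum, by 2.0 kcal/mol. In the same way, going from the gas phase to the SMD (solvation model based on density) continuum model of acetonitrile at B3LYP-D3(BJ)/def2-SVP, in electronic energy, lowers the barrier, counted from the reactant at its lowest located minimum, by 1.7 kcal/mol. The third case is this: going from the gas phase to a conductor-like polarizable continuum model of toluene at B3LYP-D3(BJ)/def2-SVP, in electronic energy, lowers the barrier, counted from the reactant at its lowest located minimum, by 1.1 kcal/mol. The fourth closes the series: going from the gas phase to the SMD (solvation model based on density) continuum model of toluene at B3LYP-D3(BJ)/def2-SVP, in electronic energy, moves the barrier, counted from the reactant at its lowest located minimum, by 0.7 kcal/mol, which counts as about the same.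

That leaves the end of the step, the alkene and the acid. The step has a reaction energy in electronic energy between the minima at the two ends of the path at B3LYP-D3(BJ)/def2-SVP in the gas phase that comes to 10.6 kcal/mol. It also has a reaction energy in electronic energy between the minima at the two ends of the path at ωB97M-V/def2-TZVP//B3LYP-D3(BJ)/def2-SVP in the gas phase that comes to 11.7 kcal/mol.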